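The bonds to be made and broken are read off `[N-:6]=[N+:2]=[O:8].COCC[C:3]#[CH:4]>>COCC[c:3]1[o:8][n:2][n:6][cH:4]1`. The step drawn here, read from left to right, is a 1,3-dipolar cycloaddition of nitrous oxide to an alkyne. Two bonds form, O8-C3 and N6-C4, and none breaks. Nitrous oxide is drawn as a row of three atoms joined by double bonds: N6 at one end with the formal negative charge, N2 in the centre with the formal positive charge, and O8 at the other end. In the alkyne, a triple bond joins C3 to C4. C4 bears one hydrogen, and C3 bears a chain of two methylene groups ending in a methoxy group. The O8-N2 double bond drops to a single bond, and the C3-C4 triple bond drops to a double bond. The product is a neutral five-membered ring of the atoms O8, N2, N6, C4 and C3, with no formal charge on either nitrogen. The level is B3LYP-D3(BJ)/def2-SVP throughout, and the kind of energy is electronic; barriers are heights above the separated molecules; nothing was optimised in a solvent model: the gas-phase geometries are kept, and the energy in such a model is computed on them as they are. For this step the calculation gives a barrier of 24.5 kcal/mol in a conductor-like polarizable continuum model of acetonitrile and of 23.4 kcal/mol in the SMD (solvation model based on density) continuum model of acetonitrile; the shift with the change of model is -1.1 kcal/mol. In the class as counted, 99 steps, the barrier shifts by a median of -1.1 kcal/mol, in eight of ten steps by -1.2 kcal/mol to -0.7 kcal/mol; this step, itself counted, lies within that span. For a further step that belongs to this class, the barrier in the SMD model of acetonitrile is estimated as the one in the conductor-like model of acetonitrile less 1.1 kcal/mol; the margin on that is 0.4 kcal/mol, the farthest that the span runs from its median; such a margin leaves each model's own error aside. For the step at hand, 24.5 kcal/mol less 1.1 kcal/mol gives 23.4 kcal/mol, the very value computed in the SMD model of acetonitrile, to the tenth; without the 1.1 kcal/mol of the rule the gap is 1.1 kcal/mol.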